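The forecaster thought of the nitrogen bridge before anything else. The step as drawn is `CO[C@H]1[C@H]([N+](=O)[O-])[C@@H:8]2[CH:4]=[CH:2][C@H:3]1[N:9]=[N:6]2>>CO[C@H]1[C@H]([N+](=O)[O-])[CH:8]=[CH:4][CH:2]=[CH:3]1.[N:9]#[N:6]`. As drawn, from left to right, this step is a retro-Diels-Alder loss of dinitrogen from the bridged adduct of an azine and an alkene or allene.

Read the reactant piece by piece. The carbon skeleton is a six-membered ring. A methoxy group sits on one ring carbon and a nitro group on the carbon next to it. The methoxy carbon is bonded to C3, and the nitro carbon is bonded to C8. C3 and C8 are the two bridgeheads. On the far side of the ring they are linked through C4 and C2, and those two atoms share the double bond of the carbon ring. The bridge itself is a pair of nitrogens joined by a double bond, with N9 on C3 and N6 on C8.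

Now read across the arrow. Two bonds break, C3-N9 and N6-C8, and the nitrogen pair leaves as a free molecule. N9-N6 rises to a triple bond. C4-C2 drops to a single bond, while C3-C2 and C8-C4 each rise to a double bond. The methoxy and nitro groups stay on their carbons in the product ring, which now holds two double bonds side by side.

The forecaster reasoned that the step should release a great deal of energy because dinitrogen would be an exceptionally stable fragment to lose and the carbon ring would gain conjugation. The forecaster inferred an early transition state from that driving force. Both breaking bonds should then be stretched only modestly beyond their lengths in the reactant. The forecaster expected the two to lengthen roughly evenly and gave C3-N9 and N6-C8 one shared distance. The forecaster judged that the methoxy and nitro groups would act only weakly on the step because they would stand on the two carbons outside the breaking bonds. The bicyclic framework and the leaving dinitrogen should decide the height of the barrier, and the forecaster reasoned its way to one figure.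

Start with the geometry, and with the link from C3 to N9. The optimised structures give a C3-N9 distance of 1.53 Å at the reactant end of the path and a C3-N9 distance of 1.77 Å at the transition state. The forecast of 2.05 Å for C3-N9 was 0.28 Å too long.

The other side of the bridge comes next. Here the calculation has an N6-C8 distance of 1.53 Å at the reactant end of the path and an N6-C8 distance of 1.84 Å at the transition state. The forecast of 2.05 Å for N6-C8 was 0.21 Å too long. C3-N9 at the transition state, 1.77 Å, is shorter than N6-C8, 1.84 Å.

How far have the electrons moved at that point? Charges are IAO charges and bond orders are Wiberg bond orders in the IAO basis, at B3LYP-D3(BJ)/def2-SVP. For the two bonds that break, the bond order of C3-N9 at the transition state, 0.63, and that of N6-C8, 0.58, are about the same. The nitrogen pair, on its way to the free molecule, has a bond order of 2.31 for N9-N6 at the transition state. And what of the carbons that stay behind? The computed saddle point has a bond order of 1.21 for C3-C2, a bond order of 1.24 for C8-C4 and a bond order of 1.62 for C4-C2.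

Charge on the leaving pair is worth a look too. One nitrogen shows N9 with a charge of -0.08 e at the reactant end of the path and N9 with a charge of -0.05 e at the transition state. Its partner shows N6 with a charge of -0.10 e at the reactant end of the path and N6 with a charge of -0.07 e at the transition state.

Bond orders can also be read as progress. C3-N9 stands at 31% of its change in bond order, and N6-C8 stands at 36% of its change in bond order. On average the two breaking bonds stand at 33% of their change in bond order, with a synchronicity of 0.93 at the transition state. N6-C8 and C3-N9 are about equally far along at the transition state. The path runs in one stage. The blind forecast that the transition state would be early holds: this is an early transition state.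

That leaves the energy. Here the level is ωB97M-V/def2-TZVP//B3LYP-D3(BJ)/def2-SVP in the gas phase, energies are told in electronic energy and a barrier is measured from the reactant at its lowest located minimum, save where something else is named. Across the whole step the calculation has a -39.3 kcal/mol reaction energy at ωB97M-V/def2-TZVP//B3LYP-D3(BJ)/def2-SVP in the gas phase, in electronic energy, between the separate, relaxed molecules of the two sides.

A chemist choosing a medium would want to see the effect of a solvent on the climb. Going from the gas phase to the SMD (solvation model based on density) continuum model of acetonitrile at B3LYP-D3(BJ)/def2-SVP, in electronic energy, raises the barrier, counted from the reactant at its lowest located minimum, by 1.5 kcal/mol. Going from the gas phase to the SMD (solvation model based on density) continuum model of toluene at B3LYP-D3(BJ)/def2-SVP, in electronic energy, moves the barrier, counted from the reactant at its lowest located minimum, by 0.7 kcal/mol: the two values count as about the same.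

Now the height of the climb itself. Level after level on the same structures (the saddle point and the minima on both sides, from B3LYP-D3(BJ)/def2-SVP), the barrier in electronic energy above the reactant at its lowest located minimum in the gas phase reads 5.1 kcal/mol at B3LYP-D3(BJ)/def2-SVP, 4.5 kcal/mol at B3LYP/6-31G(d), 3.8 kcal/mol at B3LYP-D3(BJ)/def2-TZVP, 8.7 kcal/mol at ωB97X-D/6-311+G(d,p) and 8.3 kcal/mol at ωB97M-V/def2-TZVP. The blind forecast of 32.0 kcal/mol for the barrier in electronic energy above the reactant at its lowest located minimum at ωB97M-V/def2-TZVP//B3LYP-D3(BJ)/def2-SVP in the gas phase was 23.7 kcal/mol too high.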